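`C[C:4](C)=[S+:8][O-:5].C[C:6]#[C:2]c1ccco1`

Look first at what sits on the reacting atoms. C4 carries two methyl groups and is joined by a double bond to S8, which holds O5. C6 carries a methyl group, and C2 carries a furan ring. The step as drawn is `C[C:4](C)=[S+:8][O-:5].C[C:6]#[C:2]c1ccco1>>C[C:4]1(C)[S:8][O:5][C:6](C)=[C:2]1c1ccco1`. The step drawn here, read from left to right, is a 1,3-dipolar cycloaddition of a sulfine (a thiocarbonyl oxide) to an alkyne. The new bonds C4-C2 and O5-C6 close a ring of five atoms.

What would one suppose before seeing any number? The forecaster reasoned that a sulfine would be a reluctant dipole and that the alkyne would lack activation by a withdrawing group. It thought the furan ring would help the bond to C2 as a donor. It reasoned that the methyl groups on C4 would hinder the approach to C2 and that bending the linear alkyne would cost energy. For the energy released, the forecaster reasoned that two pi bonds would be traded for two sigma bonds and that the charge separation of the sulfine would be lost. The step should release energy on those grounds.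

How high is the saddle point, then? Before any figure, the terms of the count have to be fixed: unless something else is named, an energy here is an electronic energy at ωB97M-V/def2-TZVP on geometries from B3LYP-D3(BJ)/def2-SVP in the gas phase, and a barrier is counted from the separated molecules. The calculation gives a barrier of 22.8 kcal/mol in electronic energy above the separated molecules at ωB97M-V/def2-TZVP//B3LYP-D3(BJ)/def2-SVP in the gas phase. The blind forecast of 25.0 kcal/mol for the barrier in electronic energy above the separated molecules at ωB97M-V/def2-TZVP//B3LYP-D3(BJ)/def2-SVP in the gas phase lies 2.2 kcal/mol over the calculated value.

But is a bare electronic energy the quantity to ask for? Next comes a barrier of 23.8 kcal/mol in electronic energy with zero-point energy above the separated molecules at ωB97M-V/def2-TZVP//B3LYP-D3(BJ)/def2-SVP in the gas phase. Enthalpy gives a barrier of 23.2 kcal/mol in enthalpy above the separated molecules at ωB97M-V/def2-TZVP//B3LYP-D3(BJ)/def2-SVP in the gas phase. Free energy brings a barrier of 36.8 kcal/mol in free energy (harmonic, 1 atm) above the separated molecules at ωB97M-V/def2-TZVP//B3LYP-D3(BJ)/def2-SVP in the gas phase.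

What of the soft vibrations? The treatment after Grimme gives each vibration an entropy between that of a harmonic oscillator and that of a free rotor, closer to the rotor the softer the vibration, while zero-point energy and enthalpy stay harmonic. That treatment yields a barrier of 37.6 kcal/mol in free energy (low modes after Grimme, 1 atm) above the separated molecules at ωB97M-V/def2-TZVP//B3LYP-D3(BJ)/def2-SVP in the gas phase. The standard state is still open, and it yields a barrier of 35.0 kcal/mol in free energy (harmonic, 1 M) above the separated molecules at ωB97M-V/def2-TZVP//B3LYP-D3(BJ)/def2-SVP in the gas phase and a barrier of 35.7 kcal/mol in free energy (low modes after Grimme, 1 M) above the separated molecules at ωB97M-V/def2-TZVP//B3LYP-D3(BJ)/def2-SVP in the gas phase.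

Are the separated molecules the right zero, though? The two partners also form a complex, and from it the count comes to a barrier of 30.7 kcal/mol in electronic energy above the complex of the two partners at ωB97M-V/def2-TZVP//B3LYP-D3(BJ)/def2-SVP in the gas phase. The same zero carries a barrier of 31.9 kcal/mol in free energy (low modes after Grimme, 1 M) above the complex of the two partners at ωB97M-V/def2-TZVP//B3LYP-D3(BJ)/def2-SVP in the gas phase. How far apart do the two zeros lie? Counted from the complex of the two partners the barrier in electronic energy at B3LYP-D3(BJ)/def2-SVP in the gas phase is 11.3 kcal/mol higher than counted from the separated molecules. Keep basis-set superposition in mind: with a double-zeta basis, partners that sit close use each other's basis functions, so the complex and the saddle point both come out a few kcal/mol too low relative to the separated molecules.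

Where does the step lead? The path has a -41.4 kcal/mol reaction energy in electronic energy between the minima at the two ends of the path at ωB97M-V/def2-TZVP//B3LYP-D3(BJ)/def2-SVP in the gas phase. It also has a -48.0 kcal/mol reaction energy in electronic energy between the minima at the two ends of the path at B3LYP-D3(BJ)/def2-SVP in the gas phase. The relaxed molecules show a -49.4 kcal/mol reaction energy in electronic energy between the separate, relaxed molecules of the two sides at ωB97M-V/def2-TZVP//B3LYP-D3(BJ)/def2-SVP in the gas phase. The blind forecast of -42.0 kcal/mol for the reaction energy in electronic energy between the separate, relaxed molecules of the two sides at ωB97M-V/def2-TZVP//B3LYP-D3(BJ)/def2-SVP in the gas phase lies 7.4 kcal/mol over the calculated value.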